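Two molecules in, two molecules out: `O=[C:5](O)[OH:3].C[C:7](=O)[CH:8](C)C>>C[CH:8](C)[C:5](=O)O.C[C:7](=O)[OH:3]`. The forecaster thought at once of a trade of two single bonds in one move. Partner A is `C[C:7](=O)[CH:8](C)C`, which bears C7 and C8, and partner B is `O=[C:5](O)[OH:3]`, which bears O3 and C5. C8-C7 and C5-O3 break, while C8-C5 and C7-O3 form, and C5, O3, C7 and C8 make up a ring of four atoms at the transition state.

The forecaster reasoned that nothing would be added or removed on the way. It pictured a single concerted exchange through that ring. It reasoned that the exchange would be costly because strong single bonds would have to break while the new bonds would overlap poorly. The forecaster expected little relief from the groups, and it thought that the two methyl groups on C8 would make the move to C5 harder. The forecaster expected the new bond C7-O3 to be fairly advanced at the transition state, and it expected C8-C5 to be the longer of the two new bonds. The forecaster argued that a swap of this even kind should stay near the middle of the path, so it judged the transition state to be central.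

Now the calculation. It locates a saddle point with a single imaginary frequency of 645i cm-1. Take the new carbon-oxygen bond: the optimised structure has C7-O3 measuring 1.67 Å at the transition state, and the path ends with C7-O3 measuring 1.33 Å at the product end of the path. The blind forecast of 1.90 Å for C7-O3 at the transition state came out 0.23 Å too long. The new carbon-carbon bond comes next, with C8-C5 measuring 2.24 Å and C8-C5 measuring 1.53 Å at the product end of the path. The blind forecast of 2.10 Å for C8-C5 at the transition state came out 0.14 Å too short, which counts as a hit. On partner A the breaking bond starts with C8-C7 measuring 1.52 Å at the reactant end of the path and reaches C8-C7 measuring 2.20 Å at the transition state. On partner B the breaking bond starts with C5-O3 measuring 1.33 Å at the reactant end of the path and reaches C5-O3 measuring 1.58 Å at the transition state.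

Now the cost of getting there. Unless something else is named, an energy here is an electronic energy at ωB97M-V/def2-TZVP on geometries from B3LYP-D3(BJ)/def2-SVP in the gas phase, and a barrier is counted from the separated molecules. For the step as a whole there is a reaction energy in electronic energy between the separate, relaxed molecules of the two sides at ωB97M-V/def2-TZVP//B3LYP-D3(BJ)/def2-SVP in the gas phase that comes to -8.2 kcal/mol. The climb can be split into the bending of each partner and the contact between the two. The 71.7 kcal/mol of electronic energy to distort partner A, the 43.3 kcal/mol of electronic energy to distort partner B and the electronic interaction energy of -25.6 kcal/mol between them add up to the barrier of 89.4 kcal/mol in electronic energy above the separated molecules at B3LYP-D3(BJ)/def2-SVP in the gas phase. The electronic distortion energy of partner B at B3LYP-D3(BJ)/def2-SVP in the gas phase, 43.3 kcal/mol, is smaller than that of partner A, 71.7 kcal/mol. On the same geometries the climb comes out as a barrier of 97.2 kcal/mol in electronic energy above the separated molecules at ωB97M-V/def2-TZVP//B3LYP-D3(BJ)/def2-SVP in the gas phase. The blind forecast of 70.0 kcal/mol for the barrier in electronic energy above the separated molecules at ωB97M-V/def2-TZVP//B3LYP-D3(BJ)/def2-SVP in the gas phase came out 27.2 kcal/mol too low.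

The remaining question concerns the look of the saddle point. The charges are IAO charges and the bond orders are of Wiberg's kind, in the IAO basis, at B3LYP-D3(BJ)/def2-SVP. Among the atoms, the path shows -0.12 e on C8 at the reactant end of the path and -0.26 e on C8 at the transition state. The oxygen that moves has -0.50 e on O3 at the reactant end of the path and -0.41 e on O3 at the transition state. The new bonds appear as C8-C5 with a bond order of 0.33 and C7-O3 with a bond order of 0.53. The breaking bonds appear as C8-C7 with a bond order of 0.32 and C5-O3 with a bond order of 0.61. On the forming side, C8-C5 has covered 34% of the way to its product bond order, and C7-O3 has covered 44% of the way to its product bond order. On the breaking side, C8-C7 has covered 67% of the way to its product bond order, and C5-O3 has covered 45% of the way to its product bond order. Across the ring, the four forming and breaking bonds have made 48% of their change in bond order on average, with a synchronicity of 0.87 at the transition state. The blind forecast that the transition state would be central holds: this is a central transition state.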